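In the reactant `C[Si:6](C)(C)[C:2](c1ccc(Cl)cc1)=[O:5]`, the carbonyl carbon C2 bears two groups besides its oxygen O5: a trimethylsilyl group, attached through Si6, and a phenyl ring with a chlorine atom para to C2. Across the arrow stands `C[Si:6](C)(C)[O:5][C:2]c1ccc(Cl)cc1`. As drawn, from left to right, this step is a 1,2-shift of silicon from carbon to oxygen in an acylsilane. In the reactant, C2 has three neighbours, Si6, O5 and one ring carbon, and O5, joined to C2 by a double bond, has no other partner. Si6 is bonded to four carbons: the three methyl carbons and C2. The product is a neutral carbene bearing a silyloxy group and the chlorophenyl ring. C2 is drawn there with two bonds and no hydrogen, one bond to O5 and one to the ring carbon. O5 has two neighbours, C2 and Si6, and Si6 is bonded to the three methyl carbons and O5. On the product side Si6-O5 is the new bond, and it forms between the silicon and the oxygen that was terminal in the reactant. The bond that is gone is Si6-C2, which breaks, leaving C2 with no silicon neighbour. C2-O5 drops to a single bond. Neither structure carries a formal charge. The energies are electronic, in the gas phase; each reaction energy is taken between the reactant and the product, each at its lowest located minimum; one set of geometries, optimised at B3LYP-D3(BJ)/def2-SVP, serves both levels. The reaction energy of this step is 27.9 kcal/mol at B3LYP-D3(BJ)/def2-SVP, 21.5 kcal/mol at ωB97M-V/def2-TZVP, a shift of -6.4 kcal/mol. In this class, with 105 steps counted, the same change of level shifts the reaction energy by -6.6 kcal/mol in the median, by -6.9 kcal/mol to -6.3 kcal/mol in eight of ten; this step is among those counted and lies inside that span. As to a further step of the class, the reaction energy at ωB97M-V/def2-TZVP is estimated as the one at B3LYP-D3(BJ)/def2-SVP less 6.6 kcal/mol; the margin is 0.3 kcal/mol (how far the span above reaches from its median); the margin tells how well the one level can stand in for the other in this class, not how accurate either is. Worked on this step, 27.9 kcal/mol less 6.6 kcal/mol makes 21.3 kcal/mol; the value computed at ωB97M-V/def2-TZVP is 21.5 kcal/mol, a gap of 0.2 kcal/mol, inside the margin.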